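The forecaster thought of the two substituents before anything else: a methoxy group on a triple bond and a sulfonyl group on an azide. The reaction as drawn is `CS(=O)(=O)[N:5]=[N+:7]=[N-:3].CO[C:8]#[C:2]C>>CO[c:8]1[n:5](S(C)(=O)=O)[n:7][n:3][c:2]1C`. As drawn, from left to right, this step is a 1,3-dipolar cycloaddition of an azide to an alkyne. Partner A is `CS(=O)(=O)[N:5]=[N+:7]=[N-:3]`, which bears N3, N5 and N7, and partner B is `C[C:2]#[C:8]OC`, which bears C2 and C8.

What can be read off the drawing? C8 carries the methoxy group and C2 the methyl group. N5 carries the sulfonyl group, N7 stands in the middle of the azide, and N3 is its terminal nitrogen. Two bonds form, N5-C8 and N3-C2. The product carries a five-membered ring.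

Which ends of the partners should reach for each other? The forecaster reasoned that the methoxy group on C8 should push density into the triple bond. It reasoned that C2 would then be the nucleophilic end of the alkyne. It also reasoned that the sulfonyl group should pull density away from N5. N3 should then be the most electrophilic site of the azide. The strongest contact should be N3 reaching for C2. The forecaster judged C8 and N5 to be the less reactive termini, which should close up only later along the path.

How long should the two distances be at the saddle point? The forecaster expected N3-C2 to be the shorter one, with N5-C8 noticeably longer.

How high should the barrier be? The forecaster reasoned that the good match of the partners should make the climb easier. It reasoned that the closure to the ring should release much energy. It expected the loss of azide linearity and the bending of the alkyne to pay back part of that gain.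

Where on the path should the saddle point lie? The forecaster reasoned that both forming bonds should still be far from their final lengths. It expected the ring to be only partly developed at that point. It concluded that the transition state should lie early.

Now to the calculation. The setting, unless another is named: electronic energy, ωB97M-V/def2-TZVP//B3LYP-D3(BJ)/def2-SVP, the gas phase, with a barrier measured from the separated molecules.

What do the separated partners offer each other? In the calculation, partner B brings the HOMO of partner B at -6.2 eV at B3LYP-D3(BJ)/def2-SVP, and partner A brings the LUMO of partner A at -2.1 eV at B3LYP-D3(BJ)/def2-SVP. The gap from the HOMO of partner A to the LUMO of partner B at B3LYP-D3(BJ)/def2-SVP, 9.7 eV, is larger than the gap from the HOMO of partner B to the LUMO of partner A at B3LYP-D3(BJ)/def2-SVP, 4.1 eV.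

How much energy separates the two ends of the step? The computed answer is a reaction energy of -69.3 kcal/mol in electronic energy between the separate, relaxed molecules of the two sides at ωB97M-V/def2-TZVP//B3LYP-D3(BJ)/def2-SVP in the gas phase.

And the climb to the saddle point? It comes to a barrier of 14.9 kcal/mol in electronic energy above the separated molecules at ωB97M-V/def2-TZVP//B3LYP-D3(BJ)/def2-SVP in the gas phase. The blind forecast of 19.0 kcal/mol for the barrier in electronic energy above the separated molecules at ωB97M-V/def2-TZVP//B3LYP-D3(BJ)/def2-SVP in the gas phase came out 4.1 kcal/mol too high.

What do the two distances look like at the saddle point? At the methyl-bearing carbon, the optimised structure has N3-C2 measuring 2.02 Å at the transition state. The forecast of 2.10 Å for N3-C2 came out 0.08 Å too long, which counts as a hit. At the methoxy-bearing carbon, the same structure has N5-C8 measuring 2.57 Å. The forecast of 2.40 Å for N5-C8 came out 0.17 Å too short. The closed ring has N3-C2 measuring 1.37 Å at the product end of the path and N5-C8 measuring 1.38 Å.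

One question remains, and its measure has to be defined. The charges are IAO charges and the bond orders are of Wiberg's kind, in the IAO basis, at B3LYP-D3(BJ)/def2-SVP. How far have the bonds come at the saddle point? The new contacts stand at N3-C2 with a bond order of 0.37 at the transition state and N5-C8 with a bond order of 0.12. The bonds already present in the partners stand at N7-N3 with a bond order of 2.09 and C8-C2 with a bond order of 2.31. On the way to the ring, N3-C2 has covered 28% of the way to its product bond order, and N5-C8 has covered 10% of the way to its product bond order. The two forming bonds have made 19% of their change in bond order on average. The blind forecast that the transition state would be early holds: the saddle point is early.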